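Let us put both reactants on the whiteboard and read them as drawn. We write the hydroxymethyl member as `OC[O:5][CH2:3][NH:8][CH3:2]>>OC[O:5][CH3:2].[NH:8]=[CH2:3]` and the hydrogen member as `[OH:5][CH2:3][NH:8][CH3:2]>>[NH:8]=[CH2:3].[OH:5][CH3:2]`. In each reactant N8 bears the methyl carbon C2 and the methylene carbon C3, and C3 bears O5. What differs is the group on O5: a hydroxymethyl group in `[CH3:2][NH:8][CH2:3][O:5]CO`, a hydrogen atom in `[CH3:2][NH:8][CH2:3][OH:5]`. O5 is itself a reacting atom, so the change sits directly on an atom that trades one bond for another.

Now the bonds. C2-O5 forms. C2-N8 breaks. C3-O5 breaks. C3-N8 rises to a double bond. The four reacting atoms make a ring of four at the saddle point, and the products are an imine plus the piece that carries O5 and C2.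

What would one expect from the structures alone? The forecaster pictured O5 bridging two carbons at the transition state and carrying some positive charge there. It reasoned that a carbon group on O5 should make that oxygen a better donor toward carbon and should help carry this charge. The forecaster thought the hydroxyl at the end of the hydroxymethyl group would pull electron density away and would cancel part of that help. It also reasoned that the hydrogen member might give up a contact between its hydroxyl hydrogen and N8 when O5 swings over to C2. The forecaster concluded that the hydroxymethyl member should have an advantage in the barrier, and that this advantage should stay small.

Before we write any energy we fix the convention: barriers are counted from the reactant as the data set optimised it on its own; unless something else is named they are given in electronic energy, in the gas phase, at B3LYP-D3/TZVP. The energies are the RGD1 data set's own, at B3LYP-D3/TZVP; the set assigned each saddle point to its reaction with a trained classifier and reports no path followed from any of them at a DFT level; bond orders and charges are ours, at B3LYP-D3(BJ)/def2-SVP on the data set's geometries. On which member: the blind forecast that the hydroxymethyl member would have the lower barrier holds: the barrier in electronic energy at B3LYP-D3/TZVP in the gas phase (above the reactant as the data set optimised it on its own) for the hydroxymethyl member, 88.7 kcal/mol, is lower than that for the hydrogen member, 90.3 kcal/mol. For the two barriers side by side, the calculation gives that the barrier in electronic energy at B3LYP-D3/TZVP in the gas phase (above the reactant as the data set optimised it on its own) of the hydroxymethyl member lies 1.6 kcal/mol below that of the hydrogen member. On the size of the gap: the blind forecast of 2.0 kcal/mol for the gap by which the hydroxymethyl member would lie below the other, both barriers taken in electronic energy at B3LYP-D3/TZVP in the gas phase (above the reactant as the data set optimised it on its own), came out 0.4 kcal/mol too large, which counts as a hit.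

Next we look at each saddle point, and for that we need a definition: by bond order is meant the Wiberg bond order in the IAO basis, by charge the IAO charge, at B3LYP-D3(BJ)/def2-SVP on the data set's geometries. The group that we changed stands on O5. We ask about the charge on that atom, and the calculation gives that the charge on O5 at the transition state of the hydrogen member, -0.47 e, is more negative than that at the transition state of the hydroxymethyl member, -0.37 e. The forecaster's guess of some positive charge on O5, taken as a net charge, does not hold by this measure. Then the two breaking bonds, member by member: at the transition state of the hydroxymethyl member, C2-N8 is further along than C3-O5, and at the transition state of the hydrogen member, C2-N8 is further along than C3-O5. On where the saddle point stands between the two sides: the transition state is central in both members. For the other reacting atoms and for the bonds as a set, the calculation gives that the two members are about the same in the mean share of their change in bond order that the three forming and breaking bonds have made, the charge on C2, the charge on N8, the charge on C3 and the synchronicity, all at the transition state. The product side remains, and there the reaction energy in electronic energy at B3LYP-D3/TZVP in the gas phase (between the molecules of the two sides, each as the data set optimised it on its own) for the hydrogen member, 20.7 kcal/mol, and that for the hydroxymethyl member, 20.1 kcal/mol, are about the same.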